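Groups at the reacting atoms, as drawn in `O=C1[O:5][CH2:3][C@@H:1]1[OH:9]>>O=C1[O:5][C@@H:1]1[CH2:3][OH:9]`: C1 carries the hydroxyl oxygen O9 and one hydrogen and is bonded to the carbonyl carbon, and C3 is a methylene carbon bound to the ring oxygen O5. The steps of one class all share one pattern of changing bonds between the same elements; in this step two carbon-oxygen bonds form and two carbon-oxygen bonds break; the members are steps that start from one molecule, taken from two public data sets and computed anew. In the steps of one class the same bonds change and the same ones share an atom; the members have at most 9 non-hydrogen atoms. The reactant is a hydroxy-substituted lactone whose four-membered ring runs through the carbonyl carbon, O5, C3 and C1. O5 is the single-bonded oxygen of the ester, between the carbonyl carbon and C3. C1 and C3 are bonded neighbours, each with one oxygen of the step. The two oxygens trade carbons: C3-O5 breaks and O9-C3 forms, and O9-C1 breaks and C1-O5 forms. At the saddle point C1, C3, O5 and O9 form a ring of four atoms. The product is a lactone with a new three-membered ring of the carbonyl carbon, O5 and C1. C1 now bears O5 in place of O9, and C3, outside the ring, now bears the hydroxyl group as a hydroxymethyl arm on C1. Geometries from B3LYP-D3(BJ)/def2-SVP; on them electronic energies in the gas phase, barriers from the minimum at the reactant end of the path. At M06-2X/def2-TZVP this step's barrier is 74.0 kcal/mol, at ωB97M-V/def2-TZVP 71.7 kcal/mol: a move by -2.3 kcal/mol. Among the 127 steps of its class computed alike the median move is -5.4 kcal/mol; between -6.3 kcal/mol and -3.8 kcal/mol lie eight of ten: this step lies over the upper end of that span. What carries over to a next step computed alike is the barrier at M06-2X/def2-TZVP plus the class's median, with an allowance of 1.6 kcal/mol, as an estimate of the barrier at ωB97M-V/def2-TZVP: it held in eight of ten or more of these steps. Taken as it is, this step's barrier at M06-2X/def2-TZVP misses the one at ωB97M-V/def2-TZVP by 2.3 kcal/mol; the sum with the median, 68.6 kcal/mol, is 3.1 kcal/mol off, outside the allowance; on this step the median added makes the miss larger, not smaller. This step belongs to the 127 steps counted.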